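The bonds that change, read off the drawing: `[H]/[N:1]=[N:8]/C(N)=[C:6](/O)[NH:3]C>>[H]/[O+]=[C-:6]/C(=[NH2+])[N:8]([NH-:1])[NH:3]C`. The reactant is a diazene whose nitrogen-nitrogen double bond hangs on an alkene carbon bearing an amino group; the neighbouring alkene carbon carries a hydroxyl group and a methylamino group. The methylamino nitrogen migrates: N3-C6 breaks and N3-N8 forms; as drawn, N8-N1 and the alkene bond drop from double to single, while the bonds from C6 to the oxygen and from the other alkene carbon to its amino nitrogen become double. The product is drawn with separated formal charges.

The Wiberg bond orders (IAO basis, at B3LYP-D3(BJ)/def2-SVP) of the bonds that change between labelled atoms, each at the reactant end of the path, at the transition state and at the product end: N3-N8 0.02, 0.85, 1.00; N3-C6 1.17, 0.36, 0.01; N8-N1 1.70, 1.20, 1.36.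

N3-N8 joins the methylamino nitrogen to the inner diazene nitrogen, and N3-C6 is its old tie to the hydroxyl-bearing carbon; in the calculation, among the bonds that form or break the one furthest along at the transition state is N3-N8, which forms, at 85% of its change in bond order; the one least far along is N3-C6, which breaks, at 70%.

The IAO charges on the labelled atoms, at B3LYP-D3(BJ)/def2-SVP, in e, again at the reactant end of the path, the transition state and the product end: C6 0.28, -0.08, -0.18; N3 -0.33, -0.22, -0.27; N8 -0.17, 0.10, 0.22; N1 -0.38, -0.66, -0.48.

N1 is the terminal diazene nitrogen, the one that carries the hydrogen and is drawn as an anionic nitrogen in the product. The computed charges show that at the transition state N1 is more negative than at the reactant end of the path, by 0.28 e, and than at the product end, by 0.18 e. C6 is the carbon that keeps the hydroxyl oxygen and is drawn with a negative formal charge in the product; on the way to the transition state C6 has become more negative by 0.36 e: the largest such shift among the labelled atoms. N8 is the diazene nitrogen attached to the amino-bearing carbon, and in the product it holds three neighbours. By the calculation, the largest shift toward positive charge among the labelled atoms on the way to the transition state is N8's: 0.27 e.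

The Wiberg orders of an atom's own changing bonds, summed at the reactant end of the path, then at the transition state, then at the product end: N8 (N3-N8 and N8-N1): 1.72, 2.05, 2.36, with a value at the transition state that is neither its lowest nor its highest by as much as 0.10.

For this migration of the methylamino group from carbon to nitrogen the calculation gives an 88.2 kcal/mol barrier in electronic energy above the minimum at the reactant end of the path at ωB97M-V/def2-TZVP//B3LYP-D3(BJ)/def2-SVP in the gas phase.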